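Student: What happens, bond by bond, in this step: `C[C:4](C)=[O+:5][O-:1].N#CC1([SH:3])CC1>>C[C:4](C)([O:5][OH:1])[S:3]C1(C#N)CC1`?

Tutor: Start with the drawing. Partner A is `C[C:4](C)=[O+:5][O-:1]`, which bears O1, C4 and O5, and partner B is `N#CC1([SH:3])CC1`, which bears S3 and H3. In partner A, C4 carries two methyl groups and a double bond to O5. O5 bears the formal positive charge and is joined to O1, which bears the formal negative charge. Partner B holds a three-membered carbon ring with a cyano group on one ring carbon. That same carbon carries S3, which holds H3.

As drawn, from left to right, this step is an addition of the S-H bond of a single thiol molecule across a carbonyl oxide, computed in the gas phase.

Comparing the two sides, C4-S3 and O1-H3 form, S3-H3 breaks, and C4-O5 drops to a single bond. That leaves several open questions. Does the path stop at an intermediate? How far has H3 travelled when the two partners pass the saddle point? Which bonds move first?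

On the first question, the path has a single stage. Now follow H3. Partner B starts with S3-H3 at 1.39 Å at the reactant end of the path, and the optimised saddle point has 2.97 Å for C4-S3 and 1.29 Å for O1-H3 and 1.59 Å for S3-H3 at the transition state.

To judge progress, we need bond orders: the charges are IAO charges and the bond orders are of Wiberg's kind, in the IAO basis, at B3LYP-D3(BJ)/def2-SVP. C4-S3 stands at 15% of its change in bond order at the transition state. O1-H3 stands at 38% of its change in bond order, and S3-H3 stands at 36% of its change in bond order. As for the sequence, along the path O1-H3 changes before C4-S3. The two bonds to H3 form a pair of their own: along the path O1-H3 and S3-H3 change together.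

Where does this point lie between the two ends? On average the three forming and breaking bonds stand at 30% of their change in bond order at the transition state, and this is an early transition state.

Which partner gives electrons on the way there? In the calculation, partner A has given up 0.18 e of charge at the transition state.

Now the energy. For these values, here the level is ωB97X-D/def2-TZVP//B3LYP-D3(BJ)/def2-SVP in the gas phase, energies are told in electronic energy and a barrier is measured from the complex of the two partners, save where something else is named. How high is the climb? The calculation gives a 7.4 kcal/mol barrier in electronic energy above the complex of the two partners at ωB97X-D/def2-TZVP//B3LYP-D3(BJ)/def2-SVP in the gas phase. And where does the step end? The computed path closes with a -26.5 kcal/mol reaction energy in electronic energy between the minima at the two ends of the path at ωB97X-D/def2-TZVP//B3LYP-D3(BJ)/def2-SVP in the gas phase.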